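Look at what sits around the reacting atoms in `C/[N:2]=[CH:8]/[O:9][c:7]1ccccn1>>C[N:2]([CH:8]=[O:9])[c:7]1ccccn1`. As drawn, from left to right, this step is a Chapman rearrangement. What do you see at N2? It carries a methyl group and is tied to C8 by a double bond. And at C8? That carbon bears one hydrogen and a single bond to O9. O9 is the bridge of the molecule: it links C8 to C7, and C7 is a carbon of a pyridine ring, a six-membered ring with one nitrogen. Where does that ring nitrogen stand? Right next to C7. So C7 has O9 as its substituent, the ring nitrogen on one side and a ring carbon on the other, and the four remaining ring carbons each bear one hydrogen. The ring carries no other group.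

Now, which bonds must change? Start at C7, where two bonds are at stake: C7-O9 breaks and C7-N2 forms, so the pyridine ring passes from oxygen to nitrogen. What happens between N2 and O9? O9-C8 rises to a double bond, and C8-N2 drops to a single bond. Does any hydrogen change its atom? No: C8 keeps its hydrogen, and the methyl group stays on N2. What is new in `C[N:2]([CH:8]=[O:9])[c:7]1ccccn1`? N2 now bears three carbons, namely the methyl carbon, C8 and C7, and C8 has become a formyl carbon, which makes the product a formamide. No ring opens or closes, and reactant and product are isomers.

Geometries from B3LYP-D3(BJ)/def2-SVP; on them electronic energies in the gas phase, barriers from the reactant at its lowest located minimum. At M06-2X/def2-TZVP this step's barrier is 42.8 kcal/mol, at ωB97M-V/def2-TZVP 39.7 kcal/mol: a move by -3.1 kcal/mol. Among the 117 steps of its class computed alike the median move is -3.1 kcal/mol; between -3.9 kcal/mol and -2.7 kcal/mol lie eight of ten: this step lies inside that span. What to allow for on a next step of this class computed alike: 0.8 kcal/mol around the barrier at M06-2X/def2-TZVP with the class's median added, as in eight of ten or more of these steps. For this step the sum is 39.7 kcal/mol and the barrier at ωB97M-V/def2-TZVP 39.7 kcal/mol: 0.0 kcal/mol apart, within the allowance; with nothing added the two barriers lie 3.1 kcal/mol apart; this step is itself among the 117 steps counted.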